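Which bonds change in the step `CC(C)(c1ccccc1Cl)[S@H+:5][SiH2-:6]>>CC(C)(c1ccccc1Cl)[S:5][SiH3:6]`, and how does the path run from reactant to product?

Si6-H5 has to form and S5-H5 has to break. S5 and Si6 are bonded to each other, so H5 moves between two neighbouring atoms. As drawn, from left to right, this step is a shift of a hydrogen from sulfur to silicon in the Lewis adduct of a silylene with a single thiol molecule, the second half of the insertion into the S-H bond, computed in the gas phase.

The groups around these atoms can be read off the drawing. S5 carries a tertiary carbon, which bears two methyl groups and an ortho-chlorophenyl ring. Si6 carries two further hydrogens. The reactant is drawn with a formal plus charge on S5 and a formal minus charge on Si6, and the product is drawn with neither. Three questions are open. How long are the two reacting bonds at the transition state? How far has each come there? And how high is the barrier to reach it?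

The lengths come first. The path opens with an S5-H5 distance of 1.35 Å at the reactant end of the path and finishes with an Si6-H5 distance of 1.49 Å at the product end of the path. Between these two ends, the saddle point has Si6-H5 at 1.64 Å and S5-H5 at 1.64 Å at the transition state.

To judge progress, bond orders are needed, and here by bond order is meant the Wiberg bond order in the IAO basis, by charge the IAO charge, at B3LYP-D3(BJ)/def2-SVP. The optimised saddle point has an Si6-H5 bond order of 0.55 at the transition state and an S5-H5 bond order of 0.42. Si6-H5 has covered 60% of the way to its product bond order, and S5-H5 has covered 59% of the way to its product bond order. At the transition state, Si6-H5 and S5-H5 are about equally far along. The two forming and breaking bonds have made 59% of their change in bond order on average at the transition state. This is a central transition state, and the path has a single stage. The link between the two heavy atoms, drawn single on both sides, has an Si6-S5 bond order of 0.80 at the transition state.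

What happens to the charges on the atoms drawn with formal charges? Si6 has a charge of -0.08 e on Si6 at the reactant end of the path, beside a charge of 0.17 e on Si6 at the transition state. S5 has a charge of 0.19 e on S5 at the reactant end of the path, beside a charge of -0.05 e on S5 at the transition state.

That leaves the energy of the step. Here, unless something else is named, an energy here is an electronic energy at ωB97M-V/def2-TZVP on geometries from B3LYP-D3(BJ)/def2-SVP in the gas phase and a barrier is counted from the reactant at its lowest located minimum. The calculation gives a 21.1 kcal/mol barrier at ωB97M-V/def2-TZVP//B3LYP-D3(BJ)/def2-SVP in the gas phase, in electronic energy, above the reactant at its lowest located minimum.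

Where does the step end? The computed path finishes at a reaction energy of -43.6 kcal/mol at ωB97M-V/def2-TZVP//B3LYP-D3(BJ)/def2-SVP in the gas phase, in electronic energy, between the reactant and the product, each at its lowest located minimum.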